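What does `C[O:6][CH:4](O)[CH:1]1C[O:8]1>>C[O:6][CH:1]1C[O:8][CH:4]1O` take, and how high is its barrier?

This step is classed by the bonds that change in it: two carbon-oxygen bonds form and two carbon-oxygen bonds break; the other members are steps that start from one molecule, taken from two public data sets and computed anew, that share this pattern. Of a structure only the changing bonds, and which of them have an atom in common, decide on membership; 9 non-hydrogen atoms is the largest member's size.

Take the bonds to be made and broken: C4-O8 and C1-O6 form, C4-O6 and C1-O8 break. Now read the reactant around those four atoms. It is an epoxide: a three-membered ring of C1, O8 and an unlabelled methylene carbon. Besides its two ring bonds, C1 bears one hydrogen and the side chain, which begins at C4. C4 is a hemiacetal carbon: it bears O6, a hydroxyl group and one hydrogen. O6 is the oxygen of a methoxy group, with the methyl carbon as its other partner. At the saddle point the reacting atoms C1, O6, C4 and O8 form a ring of four atoms. The product, `C[O:6][CH:1]1C[O:8][CH:4]1O`, is an oxetane: its new ring has four atoms, C1, the methylene carbon, O8 and C4. C1 now bears the methoxy group, and C4 now bears O8 beside its hydroxyl group and hydrogen.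

On geometries from B3LYP-D3(BJ)/def2-SVP throughout: electronic energies in the gas phase, with barriers from the minimum at the reactant end of the path. Between B3LYP-D3(BJ)/def2-SVP and ωB97M-V/def2-TZVP this step's barrier moves by +5.3 kcal/mol: from 70.3 kcal/mol to 75.6 kcal/mol. Eight of ten of the 127 steps of its class computed alike show a move between +0.9 kcal/mol and +5.3 kcal/mol, with a median of +3.4 kcal/mol: this step lies at the upper edge of that span. What to allow for on a next step of this class computed alike: 2.5 kcal/mol around the barrier at B3LYP-D3(BJ)/def2-SVP with the class's median added, as in eight of ten or more of these steps. With nothing added this step's barriers at B3LYP-D3(BJ)/def2-SVP and at ωB97M-V/def2-TZVP lie 5.3 kcal/mol apart; the sum with the median, 73.7 kcal/mol, is 1.9 kcal/mol off, within the allowance. This step is one of the 127 steps counted.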